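`Cl/[CH:9]=[CH:7]/[CH2:1][O:3][CH:5]=[CH2:6]`

Chlorine sits on C9, an alkene carbon that also carries one hydrogen. Its partner in the double bond, C7, carries one hydrogen as well. Next to C7 stands C1, a methylene group, and C1 is joined to the ether oxygen O3. On the other side of O3 lies the other alkene: C5, with one hydrogen, and C6, a bare methylene end. That is the whole substrate, `Cl/[CH:9]=[CH:7]/[CH2:1][O:3][CH:5]=[CH2:6]`: one ether oxygen, two alkenes and one chlorine. Chlorine and C1 are drawn on opposite sides of the double bond between C7 and C9. Counting along the chain from C9 through C7, C1, O3 and C5 to C6 gives six atoms, and C9 and C6 are its two ends.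

Those two ends are where the molecule joins up with itself, in the reaction `Cl/[CH:9]=[CH:7]/[CH2:1][O:3][CH:5]=[CH2:6]>>Cl[C@@H:9]([CH2:6][CH:5]=[O:3])[CH:7]=[CH2:1]`. The new carbon-carbon bond C6-C9 forms and O3-C1 breaks in the same step. Around the chain, C5-O3 rises to a double bond, C6-C5 drops to a single bond, C1-C7 rises to a double bond and C7-C9 drops to a single bond. Nothing leaves and nothing is added, so the product `C=C[C@@H](Cl)CC=O` is an isomer of the starting ether.

In that product O3 is an aldehyde oxygen on C5, which keeps its hydrogen. C6 is now a methylene group between the aldehyde carbon C5 and C9. C7 and C1 make up a terminal alkene, with C1 as its methylene end, attached to C9 through C7. The chlorine stays on C9, which now carries four different groups: chlorine, hydrogen, C6 and C7. It is drawn as a stereocentre of one definite hand.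

For this reaction's class there is a card, counted over 54 reactions that we computed ourselves; as drawn, each is a Claisen-type [3,3]-sigmatropic rearrangement of an allyl vinyl or allyl aryl ether, sulfide or amine, and each has a path that joins its two ends; all of them are computed here along the path that passes through a boat-shaped saddle point, start from a 6-substituted allyl vinyl ether, and vary in the (E) group on the end carbon of the allyl part. Energies are electronic energies at ωB97M-V/def2-TZVP//B3LYP-D3(BJ)/def2-SVP in the gas phase; a barrier counts from the minimum at the reactant end of the path. From 35.6 kcal/mol to 38.0 kcal/mol run the middle eight tenths of the card's barriers; the median of all is 37.1 kcal/mol. Tried on its own members, each left out in turn, the median of the others misses the calculated barrier by 0.7 kcal/mol on the mean; 93% of these estimates lie within two kcal/mol. This reaction's own estimate, made without it, is 37.1 kcal/mol. Calculated, the barrier is 38.1 kcal/mol. Against the card's middle eight tenths this barrier lies at the span's upper edge. The estimate is 1.0 kcal/mol too low; this miss is about as large as the card's mean error, 0.7 kcal/mol. At the saddle point, C6-C9 measures 2.40 Å to 2.48 Å in eight of ten of the card's reactions, 2.45 Å by the card's estimate and 2.40 Å in the calculation; O3-C1 measures 1.98 Å to 2.08 Å in eight of ten of the card's reactions, 2.03 Å by the card's estimate and 2.01 Å in the calculation. The saddle point is central, judged by how far the bond changes have come.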